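The two partners are `[H]/[N:5]=[C:9](\[CH2:1]C)CN` and `[CH2:2]=[NH:4]`. In the first, the imine carbon C9 bears three things: the ethyl group through its methylene carbon C1, an aminomethyl group, and the doubly bonded nitrogen N5, which carries the hydrogen H5. The second partner is an imine too, with the methylene carbon C2 doubly bonded to N4. The products are `N#CCN` and `CCCN`. Read with labels, `C[CH2:1]/[C:9](CN)=[N:5]\[H].[NH:4]=[CH2:2]>>NC[C:9]#[N:5].C[CH2:1][CH2:2][NH2:4]`, the step moves the ethyl group and the hydrogen from one molecule to the other. C2-C1 forms and N4-H5 forms. C1-C9 breaks and H5-N5 breaks. As drawn, the imine unit at C9 and N5 ends as a cyano group, and the double bond between C2 and N4 ends as a single bond in the amine. The reacting atoms close a ring of six atoms at the transition state.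

From the structures alone, a forecaster expected an alkyl group to be a poor migrating group in a cyclic exchange of this kind. It reasoned that the saturated carbon would have to pass through a partially bonded situation between its old and its new partner. The forecaster thought that no group on the reacting atoms would give much help, and it therefore expected a very costly climb. The hydrogen transfer was expected to be the easy part. The forecaster reasoned that putting the hydrogen on the nitrogen would make the neighbouring carbon a better place for the ethyl carbon to attach, so the bond to hydrogen should change ahead of the carbon-carbon bond. It concluded that the path would run in two stages over a single saddle point. The forecaster argued that the carbon-carbon exchange would decide the position of the saddle point, which should then lie late.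

Two conventions are needed for following the path. For the energies, the level is B3LYP-D3(BJ)/def2-SVP in the gas phase and the energies are given in electronic energy, unless something else is named; a barrier is counted from the complex of the two partners. For the bonding, charges are IAO charges and bond orders are Wiberg bond orders in the IAO basis.

The place to begin is the reactant end of the stretch, with the four distances around the ring and the energy already spent there: 1% into the stretch of the path in which the bonds change, the electronic energy at B3LYP-D3(BJ)/def2-SVP in the gas phase stands at 27.9 kcal/mol above the complex of the two partners; C2-C1 is 2.58 Å long (bond order 0.02), N4-H5 is 1.80 Å long (0.08), C1-C9 is 1.66 Å long (0.93), H5-N5 is 1.04 Å long (0.83).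

What to look at next is the hydrogen between its two nitrogen atoms, and the ethyl carbon between C9 and C2, at the top of the profile. On its location, the transition state lies at 40% of the stretch of the path in which the bonds change. There the ring stands as follows: 40% into the stretch of the path in which the bonds change, the electronic energy at B3LYP-D3(BJ)/def2-SVP in the gas phase stands at 65.9 kcal/mol above the complex of the two partners; C2-C1 is 2.36 Å long (bond order 0.32), N4-H5 is 1.10 Å long (0.65), C1-C9 is 2.03 Å long (0.48), H5-N5 is 1.52 Å long (0.24).

The height of this point is a 65.9 kcal/mol barrier in electronic energy above the complex of the two partners at B3LYP-D3(BJ)/def2-SVP in the gas phase. A single-point energy on the same geometry yields a 73.6 kcal/mol barrier in electronic energy above the complex of the two partners at ωB97M-V/def2-TZVP//B3LYP-D3(BJ)/def2-SVP in the gas phase. Regarding the height, the blind forecast of 58.0 kcal/mol for the barrier in electronic energy above the complex of the two partners at B3LYP-D3(BJ)/def2-SVP in the gas phase came out 7.9 kcal/mol too low.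

Where along the stretch does each of the two new bonds pass its midpoint? For the bond to hydrogen, N4-H5 reaches half of its change at 30% of the stretch of the path in which the bonds change, and for the carbon-carbon bond, C2-C1 reaches half of its change at 52% of that stretch. The sequence: the blind forecast that N4-H5 would change before C2-C1 along the path holds: along the path C2-C1 lags behind N4-H5.

The forecast that the transition state would be late does not hold: judged by how far the bond changes have come, the transition state is central.

As to the form of the path as a whole, the forecast that the path would run in two stages does not hold: along the path the bonds change in one stage.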